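`c1csc([C:7]#[N+:4][O-:6])c1.OC[C:8]#[CH:2]`

Two bonds have to be made in this step, C7-C8 and O6-C2, and you can find all their atoms in the labelled reaction: `c1csc([C:7]#[N+:4][O-:6])c1.OC[C:8]#[CH:2]>>OC[c:8]1[c:7](-c2cccs2)[n:4][o:6][cH:2]1`. As drawn, from left to right, this step is a 1,3-dipolar cycloaddition of a nitrile oxide to an alkyne.

Read the left side with me. In `c1csc([C:7]#[N+:4][O-:6])c1`, C7 carries the thiophene ring and a triple bond to N4. N4 stands between C7 and O6, and it bears the positive formal charge, while O6 bears the negative one. That gives you a chain of three atoms, C7, N4 and O6. In `OC[C:8]#[CH:2]`, C8 and C2 are joined by a triple bond. C8 bears the hydroxymethyl group and C2 bears a hydrogen. That gives you a unit of two atoms.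

Now the right side. In `OC[c:8]1[c:7](-c2cccs2)[n:4][o:6][cH:2]1`, C7 is joined to C8 and O6 is joined to C2, so the chain of three and the unit of two have closed into a ring of five atoms. Nothing has to break in the drawing: C7-N4, N4-O6 and C8-C2 all remain as links of that ring, and C7-N4 and C8-C2 are no longer drawn as triple bonds. The thiophene ring remains on C7, the hydroxymethyl group remains on C8, and the hydrogen remains on C2.

Two things stay open for you at this stage: where the transition state lies, and how high it stands. A word on conventions: here the level is B3LYP-D3(BJ)/def2-SVP in the gas phase, energies are told in electronic energy and a barrier is measured from the complex of the two partners, save where something else is named, and the bond orders are of Wiberg's kind, in the IAO basis.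

One fact about the whole path: along the path the bonds change in one stage.

Start from the reactant end and keep your eye on the pairs C7 and C8, O6 and C2. 4% of the way along the stretch of the path in which the bonds change, the electronic energy at B3LYP-D3(BJ)/def2-SVP in the gas phase lies 11.5 kcal/mol above the complex of the two partners; C7-C8 measures 2.52 Å (bond order 0.07), O6-C2 measures 2.46 Å (0.08).

So where does the transition state lie? The transition state comes at 26% of the stretch of the path in which the bonds change.

And how high is the barrier? The calculation gives a barrier that comes to 15.6 kcal/mol in electronic energy above the complex of the two partners at B3LYP-D3(BJ)/def2-SVP in the gas phase. Beside it stands a barrier that comes to 18.3 kcal/mol in electronic energy above the complex of the two partners at ωB97M-V/def2-TZVP//B3LYP-D3(BJ)/def2-SVP in the gas phase.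

Is this transition state early or late? Early or late is judged here by the bond orders: on average the two forming bonds have come 20% of their way at the transition state (early under 40%, late over 60%), which makes it early; the place on the way, in per cent of the stretch, is a second measure.

Now look again at C7-C8 and O6-C2, this time at the saddle point. 26% of the way along the stretch of the path in which the bonds change, the electronic energy at B3LYP-D3(BJ)/def2-SVP in the gas phase lies 15.6 kcal/mol above the complex of the two partners; C7-C8 measures 2.25 Å (bond order 0.25), O6-C2 measures 2.26 Å (0.22).

From the point at 26% of that stretch the energy has 90.2 kcal/mol yet to fall to the minimum at the product end of the path. The step has a reaction energy that comes to -74.6 kcal/mol in electronic energy between the minima at the two ends of the path at B3LYP-D3(BJ)/def2-SVP in the gas phase.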